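Which bonds have to be made and broken in `C[C@@:4]1([CH:5]=O)[CH:1]=[CH:3][CH:8]=[C:7]1c1ccoc1>>C[C:4]1=[CH:1][CH:3]=[CH:8][C@:7]1(c1ccoc1)[CH:5]=O`, and how far is the barrier of this step corrected?

The bond to make is C5-C7, and the bond to break is C5-C4. The step drawn here, read from left to right, is a [1,5]-sigmatropic shift of an acyl group around a cyclopentadiene ring.

Take the reactant on its own. Its five-membered ring runs through C4, C1, C3, C8 and C7 and closes back on C4. C4 is the one saturated ring carbon, and it has four different carbon neighbours: the methyl carbon, the formyl carbon C5, and the ring atoms C1 and C7. It is drawn as a stereocentre. The two ring double bonds lie between C1 and C3 and between C7 and C8. C1, C3 and C8 each carry one hydrogen. C7 carries no hydrogen; it bears a furan ring through a single bond, attached at a beta carbon of the furan. C4 and C7 are ring neighbours, so the formyl carbon C5 is bonded to one ring atom on the left of the arrow and to the adjacent ring atom on the right. C5 keeps its hydrogen and its double bond to oxygen on both sides.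

Four ring bonds change order in the same step as C5-C7 and C5-C4. C4-C1 rises to a double bond, and C8-C3 rises to a double bond. C7-C8 drops to a single bond, and C3-C1 drops to a single bond. The methyl group remains on C4 and the furan ring remains on C7, and the furan is drawn alike on both sides.

In the product, C7 is the saturated ring carbon and a stereocentre, bearing the formyl group and the furan ring, while C4 bears the methyl group on a ring double bond.

Both barriers count from the reactant at its lowest located minimum, at B3LYP-D3(BJ)/def2-SVP in the gas phase, with geometries and harmonic frequencies of that level; in this class one molecule passes through the saddle point. Zero-point energy is what a molecule's vibrations keep at absolute zero; a barrier takes in its change from starting point to saddle point. 17.1 kcal/mol in electronic energy, 16.0 kcal/mol with zero-point energy: a correction of -1.1 kcal/mol. Four in five of 145 counted reactions of the class show a correction from -1.5 kcal/mol to -0.8 kcal/mol, median -1.0 kcal/mol. What to try on a further reaction of the class: take off 1.0 kcal/mol, allow a margin of 0.5 kcal/mol; at least four cases in five stayed inside that. Here: 17.1 kcal/mol less 1.0 kcal/mol leaves 16.1 kcal/mol, against 16.0 kcal/mol computed: 0.1 kcal/mol apart, inside the margin.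

How often such an estimate holds was counted on some computed cases of the class; for further cases it may hold less often.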